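Which groups sit on the reacting atoms of `[CH2:9]=[NH+:6][CH2-:3].CO[C:5](C)=[CH2:2]>>CO[C@@:5]1(C)[CH2:3][NH:6][CH2:9][CH2:2]1`?

The step drawn here, read from left to right, is a 1,3-dipolar cycloaddition of an azomethine ylide to an alkene.

The ylide `[CH2:9]=[NH+:6][CH2-:3]` has three reacting atoms in a row, the methylene carbons C9 and C3 with N6 between them. N6 bears one hydrogen and the positive formal charge, C3 bears the negative one, and C9 is double-bonded to N6. The alkene `CO[C:5](C)=[CH2:2]` has two different ends: C2 is a bare methylene, and C5 carries a methoxy group and a methyl group.

Which bonds change? Two bonds form, C9-C2 and C3-C5. C9-N6 drops to a single bond, and C2-C5 drops to a single bond.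

What is new in the product `CO[C@:5]1(C)[CH2:2][CH2:9][NH:6][CH2:3]1`? It has a five-membered ring of four carbons and one nitrogen, with no formal charges. C2, C3 and C9 are now ring methylene groups, N6 is an uncharged ring nitrogen bearing hydrogen, and C5 is a ring carbon bearing the methoxy and methyl groups.

B3LYP-D3(BJ)/def2-SVP, gas phase, for energies, geometries and harmonic frequencies alike; in this class two molecules meet at the saddle point, and both barriers count from the separated molecules. A barrier with zero-point energy is the electronic barrier plus the change in the energy that vibrations retain at absolute zero. For this step the calculation gives 5.0 kcal/mol in electronic energy and 6.7 kcal/mol with zero-point energy: its correction is +1.7 kcal/mol. Counted over 170 of the class's steps, the correction has a median of +1.5 kcal/mol; the middle four fifths reach from +1.1 kcal/mol to +1.9 kcal/mol; the step told here lies inside that range. Adding 1.5 kcal/mol to the electronic barrier of each of these steps gave the one with zero-point energy to within 0.4 kcal/mol in at least four cases in five: the margin to keep. On this step the rule predicts 6.5 kcal/mol, the calculation finds 6.7 kcal/mol, 0.2 kcal/mol away, inside the margin.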